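`C[C:1]#[N+:3][S-:4].C[C:8](C)=[CH:2]C=O>>C[C:1]1=[N:3][S:4][C:8](C)(C)[C@H:2]1C=O`

`C[C:1]#[N+:3][S-:4].C[C:8](C)=[CH:2]C1CC1>>C[C:1]1=[N:3][S:4][C:8](C)(C)[C@@H:2]1C1CC1`

As drawn, from left to right, either reaction is a 1,3-dipolar cycloaddition of a nitrile sulfide to an alkene.

Both reactions share one dipole: a nitrile sulfide in which C1 carries a methyl group and is triple-bonded to N3, with a formal positive charge on N3 and a formal negative charge on the terminal sulfur, S4. The alkene partners share a core as well: a double bond C2-C8, with two methyl groups on C8 and one hydrogen on C2. In the formyl member and the cyclopropyl member alike, two bonds form, C1-C2 and S4-C8, and no bond is drawn as breaking outright. C2-C8 drops to a single bond, and C1-N3, a triple bond in the dipole, is a double bond in the product. The one group that is changed stands on C2, an atom that gains a bond: the formyl member bears a formyl group there, the cyclopropyl member a cyclopropyl ring joined through one of its ring carbons. Each product is a neutral five-membered ring of three carbons, one nitrogen and one sulfur. In it, C1 keeps its methyl group, C8 its two methyl groups, and C2 its hydrogen and the changed group.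

The energies at both levels rest on the geometries optimised at B3LYP-D3(BJ)/def2-SVP; the two barriers have one kind of zero: the separated molecules; gaps of 1.0 kcal/mol or less are left uncalled; all barriers here are electronic energies in the gas phase.

At B3LYP-D3(BJ)/def2-SVP the calculation gives 2.8 kcal/mol for the formyl member and 7.4 kcal/mol for the cyclopropyl member: the two lie 4.6 kcal/mol apart, and the formyl member has the lower barrier.

The formyl member's barrier stands at 4.8 kcal/mol and the cyclopropyl member's at 10.4 kcal/mol at B3LYP-D3(BJ)/def2-TZVP: the two lie 5.6 kcal/mol apart, and the formyl member has the lower barrier.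

From B3LYP-D3(BJ)/def2-SVP to B3LYP-D3(BJ)/def2-TZVP the formyl member's barrier moves by +2.0 kcal/mol and the cyclopropyl member's by +3.0 kcal/mol; with its sign, as the cyclopropyl member's barrier less the formyl member's, the gap reads +4.6 kcal/mol and then +5.6 kcal/mol: a move of 1.0 kcal/mol.

With 522 pairs of 364 reactions of this class counted, 2.7 kcal/mol is the median size of a barrier's move and 0.4 kcal/mol that of a gap's; eight of ten gaps move by 0.8 kcal/mol or less; where the gap is called at B3LYP-D3(BJ)/def2-SVP, in 284 pairs, the order holds at B3LYP-D3(BJ)/def2-TZVP in 254, turns in none and is too close to call in 30; this pair is one of those counted.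

When a further pair of the class is taken up, what the gap is at B3LYP-D3(BJ)/def2-SVP serves as the estimate at B3LYP-D3(BJ)/def2-TZVP, and 0.8 kcal/mol is what eight of ten keep within; the barriers themselves move at least twice as far: 2.7 kcal/mol in the median against 0.4 kcal/mol; none of these numbers says how accurate either level is.

With 1.0 kcal/mol, the move of this pair's gap lies beyond the 0.8 kcal/mol that eight of ten keep; the formyl member has the lower barrier at B3LYP-D3(BJ)/def2-SVP and at B3LYP-D3(BJ)/def2-TZVP alike: the order holds.

How often such an estimate holds was counted on some computed cases of the class; for further cases it may hold less often.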